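`C[c:5]1[n:6][n:4][n:1](-c2cccc(-c3ncco3)c2)[n:8]1`

A methyl group sits on C5 and a phenyl group carrying an oxazole ring sits on N1 in the reactant of `C[c:5]1[n:6][n:4][n:1](-c2cccc(-c3ncco3)c2)[n:8]1>>C[C:5]#[N+:8][N-:1]c1cccc(-c2ncco2)c1.[N:6]#[N:4]`. The reactant holds a five-membered ring of one carbon and four nitrogen atoms. C5 has N6 and N8 as neighbours, N1 has N4 and N8, and N4 is joined to N6. The bonds C5-N6 and N1-N4 break, N4 and N6 leave as dinitrogen, and C5, N8 and N1 stay joined as a chain with a positive N8 and a negative N1. The step drawn here, read from left to right, is a loss of dinitrogen from a 2,5-disubstituted tetrazole to a nitrile imine.

From these structures the forecaster reasoned that the strong triple bond of dinitrogen would drive the step forward. The forecaster reasoned that losing the delocalised ring and creating separated charges would work against that. It reasoned that the step should stay uphill on the electronic surface. The forecaster reasoned that both ring bonds would break together and that the ring's delocalisation would be given up before the triple bonds were complete. It expected strong heating to be needed for a step of this kind.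

What follows is electronic energy at ωB97M-V/def2-TZVP on geometries from B3LYP-D3(BJ)/def2-SVP in the gas phase wherever nothing else is named, with each barrier counted from the minimum at the reactant end of the path. The calculation finds a barrier of 45.9 kcal/mol in electronic energy above the minimum at the reactant end of the path at ωB97M-V/def2-TZVP//B3LYP-D3(BJ)/def2-SVP in the gas phase. The blind forecast of 42.0 kcal/mol for the barrier in electronic energy above the minimum at the reactant end of the path at ωB97M-V/def2-TZVP//B3LYP-D3(BJ)/def2-SVP in the gas phase was 3.9 kcal/mol too low.

Other levels of theory can be applied to the same structures. With the saddle point and the minima on both sides kept as optimised at B3LYP-D3(BJ)/def2-SVP, the barrier in electronic energy above the minimum at the reactant end of the path in the gas phase comes to 38.5 kcal/mol at B3LYP-D3(BJ)/def2-SVP, 37.8 kcal/mol at B3LYP/6-31G(d), 35.1 kcal/mol at B3LYP-D3(BJ)/def2-TZVP, 44.6 kcal/mol at PBE0-D3(BJ)/def2-TZVP and 45.9 kcal/mol at ωB97M-V/def2-TZVP. Each value can then be read against the energies of the geometry optimisation itself. The first comparison is this: in electronic energy in the gas phase, the change from B3LYP-D3(BJ)/def2-SVP to B3LYP/6-31G(d)//B3LYP-D3(BJ)/def2-SVP moves the barrier, counted from the minimum at the reactant end of the path, by 0.7 kcal/mol, which counts as about the same. A second comparison keeps the functional of the optimisation: in electronic energy in the gas phase, the change from B3LYP-D3(BJ)/def2-SVP to B3LYP-D3(BJ)/def2-TZVP//B3LYP-D3(BJ)/def2-SVP lowers the barrier, counted from the minimum at the reactant end of the path, by 3.4 kcal/mol. A third takes another functional: in electronic energy in the gas phase, the change from B3LYP-D3(BJ)/def2-SVP to PBE0-D3(BJ)/def2-TZVP//B3LYP-D3(BJ)/def2-SVP raises the barrier, counted from the minimum at the reactant end of the path, by 6.1 kcal/mol.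

Two continuum treatments of each of two solvents come last. Going from the gas phase to a conductor-like polarizable continuum model of acetonitrile at B3LYP-D3(BJ)/def2-SVP, in electronic energy, moves the barrier, counted from the minimum at the reactant end of the path, by 0.9 kcal/mol, which counts as about the same, and going from the gas phase to the SMD (solvation model based on density) continuum model of acetonitrile at B3LYP-D3(BJ)/def2-SVP, in electronic energy, raises the barrier, counted from the minimum at the reactant end of the path, by 1.6 kcal/mol. The same pair of treatments for the second solvent completes the comparison. Going from the gas phase to a conductor-like polarizable continuum model of toluene at B3LYP-D3(BJ)/def2-SVP, in electronic energy, moves the barrier, counted from the minimum at the reactant end of the path, by 0.6 kcal/mol, which counts as about the same, and going from the gas phase to the SMD (solvation model based on density) continuum model of toluene at B3LYP-D3(BJ)/def2-SVP, in electronic energy, raises the barrier, counted from the minimum at the reactant end of the path, by 1.2 kcal/mol.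

There remains the place where the step leads. The path closes with a reaction energy in electronic energy between the minima at the two ends of the path at B3LYP-D3(BJ)/def2-SVP in the gas phase that comes to 17.2 kcal/mol. The calculation also records a reaction energy in electronic energy between the minima at the two ends of the path at ωB97M-V/def2-TZVP//B3LYP-D3(BJ)/def2-SVP in the gas phase that comes to 18.8 kcal/mol. The blind forecast of 20.0 kcal/mol for the reaction energy in electronic energy between the minima at the two ends of the path at ωB97M-V/def2-TZVP//B3LYP-D3(BJ)/def2-SVP in the gas phase was 1.2 kcal/mol too high, which counts as a hit.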